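A: Which bonds change in this step, and what barrier does the calculation give for it?

B: Begin with the groups at the reacting atoms, reading the drawing `[CH:7]#[N+:5][NH-:4].COC[C:9](C)=[CH2:8]>>COC[C@@:9]1(C)[CH:7]=[N:5][NH:4][CH2:8]1`. On the alkene, C9 carries a methyl group and a methoxymethyl group, while C8 is the methylene end. On the other partner, C7 carries one hydrogen and is triple-bonded to N5, which bears the positive formal charge; N4 bears the negative one and one hydrogen. As drawn, from left to right, this step is a 1,3-dipolar cycloaddition of a nitrile imine to an alkene. Two bonds form, C7-C9 and N4-C8. C9-C8 drops to a single bond. C7-N5 is a double bond in the product, where N5 and N4 carry no formal charge. The new ring of five atoms runs C9, C7, N5, N4, C8, and C9 is a stereocentre as drawn. A solvent model enters by single points alone, on the geometries optimised in the gas phase; as its zero a barrier has the separated molecules; every barrier here is an electronic energy at B3LYP-D3(BJ)/def2-SVP. This step's barrier stands at 4.9 kcal/mol in the gas phase and at 8.5 kcal/mol in a conductor-like polarizable continuum model of acetonitrile: the change of medium shifts the barrier by +3.6 kcal/mol. Taking the 217 counted steps of the class together, the median of the shifts is +2.2 kcal/mol, and +1.4 kcal/mol to +3.0 kcal/mol is the span of eight in ten; this step, itself counted, lies above that span. For a further step that belongs to this class, to get the barrier in the conductor-like model of acetonitrile, add 2.2 kcal/mol to the one in the gas phase, plus or minus 0.8 kcal/mol, the farthest that the span runs from its median; that margin is on the change of medium alone. With this step's own numbers the rule reads 4.9 kcal/mol plus 2.2 kcal/mol, or 7.1 kcal/mol; computed in the conductor-like model of acetonitrile, the barrier is 8.5 kcal/mol, and that leaves 1.4 kcal/mol, outside the margin; with nothing added the gap would be 3.6 kcal/mol.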